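`C[CH:8](C)[C:4](C)(C)[S@@:6](C)=[O:9]`

Start at the sulfur. S6 carries a methyl group, a double bond to the oxygen O9 and a single bond to the carbon C4, and it is drawn as a stereocentre. C4 is bonded to three carbons, two of them in methyl groups and the third being its neighbour C8, and its fourth bond runs to S6, so C4 bears no hydrogen. C8 is also bonded to three carbons, two methyl groups and C4, and its fourth bond runs to a hydrogen, H8. That hydrogen is the one atom of its kind on either of these two carbons; every other hydrogen in the molecule belongs to a methyl group.

The reaction as drawn is `C[CH:8](C)[C:4](C)(C)[S@@:6](C)=[O:9]>>C[C:8](C)=[C:4](C)C.C[S:6][OH:9]`.

As drawn, from left to right, this step is a sulfoxide syn elimination.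

One neutral molecule stands on the left and two neutral molecules stand on the right. Read along the bonds, the reacting atoms make a chain: H8 on C8, C8 on C4, C4 on S6, and S6 on O9. H8 and O9 are the two ends of that chain, and the new bond joins those ends: H8-O9 forms. Two bonds break, H8-C8 and C4-S6. The break at C4-S6 separates the six-carbon skeleton from the sulfur. C8-C4 rises to a double bond, and S6-O9 drops to a single bond. The five methyl groups appear on the list of changes nowhere; each stays on the atom that carries it on the left.

The hydrocarbon `C[C:8](C)=[C:4](C)C` is an alkene with two methyl groups on each end of its double bond. Its four methyl groups are alike, and as drawn it has no geometric isomers. In the second product, `C[S:6][OH:9]`, the stereocentre at S6 is gone: S6 bears its methyl group and O9, and O9 bears the former H8.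

Counted from the reactant at its lowest located minimum; in this class one molecule passes through the saddle point; all at B3LYP-D3(BJ)/def2-SVP, geometries and harmonic frequencies too, as an ideal gas at 298.15 K and 1 atm.

Added here are the changes in zero-point energy and thermal enthalpy and the entropy term, which is minus the temperature times the change in entropy.

The barrier goes from 22.7 kcal/mol in electronic energy to 18.2 kcal/mol in free energy: by -4.5 kcal/mol.

The entropy term alone comes to -0.6 kcal/mol: a single molecule keeps its translation and nearly all its rotation on the way to the saddle point.

Over 66 counted reactions of the class: a median of -4.0 kcal/mol, -4.8 kcal/mol to -3.1 kcal/mol for four in five; here it lies inside that range.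

For a further reaction of the class: its electronic barrier less 4.0 kcal/mol, margin 0.9 kcal/mol: enough in at least four of five counted reactions.

What the median correction gives here, 18.7 kcal/mol, misses the computed 18.2 kcal/mol by 0.5 kcal/mol: inside the margin. On the same geometries the more reliable ωB97M-V/def2-TZVP gives this step an electronic barrier of 35.8 kcal/mol.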